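Start with the groups on the reacting atoms of this step, as you see them drawn: `C[N+:9](=[CH2:4])[CH-:2]/[CH:10]=[C:3](/c1cccnc1)[CH3:7]>>C[N:9]([CH3:4])/[CH:2]=[CH:10]\[C:3](c1cccnc1)=[CH2:7]`. As drawn, from left to right, this step is a [1,6] shift of hydrogen from a methyl group, cis to the dipole on the far carbon of the vinyl group, to the methylene end of a vinyl azomethine ylide, giving an N-methyl-1-aminodiene. What do you find at C7? It is a carbon with three hydrogens, H7 among them, bonded to C3, and C3 also carries the pyridine ring. What sits at the other end? C4 has two hydrogens and a double bond to N9, and N9 carries a methyl group and the positive charge. The negative charge stands next door on C2, which has one hydrogen and is bonded to C10, and C10 has one hydrogen and a double bond to C3. That is the reactant, `[CH2:4]=[N+:9](C)[CH-:2]/[CH:10]=[C:3](\[CH3:7])c1cccnc1`. What stands on the other side? The product, `[CH2:7]=[C:3](/[CH:10]=[CH:2]\[N:9](C)[CH3:4])c1cccnc1`, has no formal charges: its N9 is an amine nitrogen with three single bonds to carbon, and its diene runs through C2, C10, C3 and C7. Which bonds are new, and which are gone? H7 passes from C7 to C4: the H7-C4 bond forms and the H7-C7 bond breaks. C4 is now a second methyl group on N9, and C7 is a methylene end with two hydrogens. N9-C4 drops to a single bond, and so does C3-C10. C7-C3 rises to a double bond, and so does C10-C2.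

All energies are electronic energies in the gas phase; the geometries come from B3LYP-D3(BJ)/def2-SVP and stay the same at both levels; each reaction energy is taken between the reactant and the product, each at its lowest located minimum. The reaction energy of this step is -21.4 kcal/mol at M06-2X/def2-TZVP, -24.0 kcal/mol at ωB97M-V/def2-TZVP; the shift is -2.6 kcal/mol. Over 127 counted steps of this class, the median shift is -1.7 kcal/mol, with eight of ten between -2.6 kcal/mol and -1.0 kcal/mol; this step, one of those counted, lies at the lower end of that span. Given a further step of the class, take 1.7 kcal/mol off its reaction energy at M06-2X/def2-TZVP to estimate the one at ωB97M-V/def2-TZVP, give or take 0.9 kcal/mol (how far that span reaches from its median); such a margin covers the move from one level to the other and says nothing of the error left at the second; in this class the margin exceeds half of the median shift (0.9 kcal/mol against 1.7 kcal/mol): eight of ten counted steps shift the same way, by anything from -2.6 kcal/mol to -1.0 kcal/mol, so the rule gives the direction rather than the size. On this step: -21.4 kcal/mol less 1.7 kcal/mol gives -23.1 kcal/mol; the calculation at ωB97M-V/def2-TZVP has -24.0 kcal/mol, a gap of 0.9 kcal/mol, inside the margin; the rule aside, 2.6 kcal/mol separates the value at M06-2X/def2-TZVP from the value at ωB97M-V/def2-TZVP.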